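How high is the barrier in `[C@@:6](OC(C)(C)C)(Oc1ccccc1)([NH2+:8][C@H]([C@H]1CN(CC1)c1c(C)c2c(c(CN)cc(n2C2CC2)=O)cc1F)C)[O-:7].[nH:9]1[c:5](cccc1)=[O:1]>>O([C@:6]([OH:7])([NH:8][C@@H](C)[C@H]1CN(c2c(cc3c(n(C4CC4)c(=O)cc3CN)c2C)F)CC1)Oc1ccccc1)C(C)(C)C.[n:9]1cccc[c:5]1[OH:1]`, and where does H9 stand at the top of it?

At first sight the forecaster thought that the charge-separated substrate would be a high-energy species in the gas phase. Let us keep that thought in mind and read the drawing slowly. In the substrate, N8 carries a positive charge and the hydrogen H8, and O7 carries a negative charge. Both of these atoms sit on C6, which also bears a phenoxy group and a tert-butoxy group. In the pyridone, N9 bears H9, and O1 is the carbonyl oxygen on C5. Between the two sides of the drawing, H9 moves from N9 to O7, and H8 moves from N8 to O1. The bonds O7-H9 and H8-O1 form, while N8-H8 and N9-H9 break.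

The step is a proton relay through 2-pyridone which converts a zwitterionic tetrahedral adduct into the neutral form.

Now take the height of the barrier. The forecaster reasoned that the alkoxide would be very basic and that the ammonium would be a strong acid toward the pyridone oxygen. It reasoned that neutralising both charges should release a large amount of energy, even after paying for the change of tautomer. The forecaster argued that a step releasing so much should have a low barrier. It also assumed that both weak contacts would exist in the reactant and that only small heavy-atom motions would be needed.

Next comes the look of the transition state. The forecaster reasoned that H9 should move first because the alkoxide should be the strongest base present. H9 would then be expected to lie closer to O7 than to N9. The forecaster pictured N9-H9 clearly stretched and H9 mostly transferred to O7.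

Now let us turn to the calculation.

The origin of both energies and geometries is the neural network potential OrbMol v2. Gas-phase free energy (298 K, 1 atm, low modes treated after Grimme) is meant, counted from the minimum on the reactant side; at the start of the path the molecules form a single complex.

For this step the calculation returns a 1.8 kcal/mol barrier. The blind forecast of 3.0 kcal/mol for the barrier turned out 1.2 kcal/mol too high. One arrangement and conformer of the partners was followed, and a lower one may exist.

Your question named H9, and we will come to it; take the other hydrogen, H8, at this point. The reactant has N8-H8 at 1.05 Å at the reactant end of the path. The saddle point has an N8-H8 separation of 1.14 Å at the transition state and H8-O1 at 1.41 Å in the transition state. The product has H8-O1 of length 1.00 Å in the path's last minimum.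

Bond orders are of Wiberg's kind, by GFN2-xTB. The transition state shows an N8-H8 bond order of 0.63 at the saddle point and an H8-O1 bond order of 0.25. The two heavy-atom bonds beside the moving hydrogens appear in the same structure, with a C6-O7 bond order of 1.12 and an O1-C5 bond order of 1.36.

Now for H9 and the bond it makes with O7. The product carries O7-H9 of length 0.99 Å in the path's last minimum. The saddle point shows an O7-H9 bond order of 0.51 in the transition structure, with O7-H9 measuring 1.14 Å at the saddle. The forecast of 1.15 Å for O7-H9 proved 0.01 Å too long.

That leaves the bond H9 gives up on N9. The reactant has an N9-H9 separation of 1.05 Å at the reactant end of the path. The saddle point shows an N9-H9 bond order of 0.35 in the transition structure, with N9-H9 at 1.36 Å at the saddle point. The forecast of 1.32 Å for N9-H9 turned out 0.04 Å too short. The potential was built to copy ωB97M-V in def2-TZVPD. A shift fitted to DFT on related steps lowered the energy of the saddle point by three tenths of a kcal/mol.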